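Note to self: start at the reactant end of the path, before any bond has started to change. The whole step on one line: `CCO[C:3]1=[CH:7][CH:2]=[CH:5][C@@H:4]1[Si:8](C)(C)C>>CCO[C:3]1=[CH:4][C@@H:5]([Si:8](C)(C)C)[CH:2]=[CH:7]1`. As drawn, from left to right, this step is a [1,5]-sigmatropic shift of a silyl group around a cyclopentadiene ring.

Reactant now, atom by atom. The ring has five carbons. C3 carries the ethoxy group through its oxygen and is double-bonded to C7. C7 is singly bonded to C2, C2 is double-bonded to C5, C5 is singly bonded to C4, and a single bond from C4 to C3 closes the ring. C3, C7, C2 and C5 are the diene part. C4 is the one saturated ring carbon: it holds a hydrogen and the trimethylsilyl group, attached through Si8, and it is the stereocentre of the reactant. C7, C2 and C5 carry one hydrogen each.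

Product, same way. The ring is still made of the same five carbons, and the ethoxy group is still on C3. Now Si8 is bonded to C5, and C5 is the saturated ring carbon, with one hydrogen and the stereocentre of the product. C3 is double-bonded to C4, and C2 is double-bonded to C7.

Read off the two sides, the list of changes is short to write down. The Si8-C5 bond forms and the Si8-C4 bond breaks, one bond made and one lost, both at Si8. The silyl group goes from C4 to its ring neighbour C5. C4-C3 rises to a double bond, and C2-C7 rises to a double bond. C5-C2 drops to a single bond, and C7-C3 drops to a single bond. Each of the ring's two double bonds keeps one of its ends: C3 in the one, C2 in the other.

What stands at the reacting atoms? C4, the carbon that the silyl group leaves, is joined to C3, the carbon with the ethoxy group. C5, the carbon that receives it, bears a hydrogen and has C2 as its other ring neighbour. In both structures C4 lies between C3 and C5. Si8 keeps its three methyl groups, and the hydrogens on C4 and C5 stay where they are. At both ends of the path, then, the ring carries the same groups, and the two ends differ in where the silyl group and the two double bonds stand.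

How far a bond has come means the share that it has made of its change in Wiberg bond order between the path's two ends; energies are electronic, at B3LYP-D3(BJ)/def2-SVP, in the gas phase, counted from the minimum at the reactant end of the path. The barrier comes to 18.6 kcal/mol, the reaction energy to +3.5 kcal/mol. The saddle point in numbers: Si8-C5 2.18 Å (bond order 0.39) and Si8-C4 2.18 Å (bond order 0.39). The 152 steps of its class, computed alike, have a median of 51% for how far the two forming and breaking bonds have come at the saddle point, and eight of ten lie between 49% and 54%; here it is 50% on the mean: this step lies at the lower edge of that span, within a point of its end. Halved at the median of their reaction energies, +1.4 kcal/mol, these steps show a median of 50% at the saddle points of the half with the lower reaction energies and of 52% in the other half: in this class the bonds have come less far at the saddle points of the steps with the lower reaction energies; this step is of the half with the higher reaction energies. Beside two other classes computed alike, from the most downhill on, each with its median reaction energy and the median of how far the bonds have come at its saddle points: 67 steps of the kind a diimide reduction of an alkyne: -89.5 kcal/mol, 15%; 68 steps of the kind a [2+2] cycloaddition of two ketenes to a cyclobutane-1,3-dione: -27.8 kcal/mol, 39%; this step's own class, 152 steps: +1.4 kcal/mol, 51%. In this step's class the bonds have come within 3 points of the class's median in eight of ten or more of the steps: so much to allow for on a next step of the class; less far the lower that next step's reaction energy.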